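One partner, `[H]/[N:2]=[CH:8]/[N:1]=[C:5]=O`, is a chain. An isocyanate group has its central carbon C5 bound to oxygen on one side and to N1 on the other; N1 is bound to the methine carbon C8, and C8 carries a double bond to the terminal nitrogen N2, which bears one hydrogen. The other partner, `[CH2:7]=N`, is an imine: the carbon C7 holds two hydrogens, H7 among them, and a double bond to its own nitrogen. In the product `[H]/N=[CH:7]\[C:5](=O)/[N:1]=[CH:8]\[NH2:2]` the two molecules are joined into one chain. The bond C5-C7 forms, the bond N2-H7 forms, and the bond C7-H7 breaks. Along the bridge, N2-C8 drops to a single bond, C8-N1 rises to a double bond, and C5-N1 drops to a single bond. The atoms H7, C7, C5, N1, C8 and N2 make up a ring of six atoms at the transition state, so that one hydrogen is passed round the ring while the carbon chain is extended.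

From the structures alone, the forecaster reasoned that the isocyanate carbon would be attacked by the imine carbon as the opening event. It mistakenly reasoned that the nitrogen of the small imine could push electron density toward C7, though an imine nitrogen draws density away from its carbon, and on that premise it expected that negative charge would then spread over N1, C8 and N2. The forecaster thought that the carbon-hydrogen bond of an imine carbon should be strong and would give way only once that charge separation had made H7 acidic. The new carbon-carbon bond was therefore expected to change before the hydrogen left C7. The forecaster pictured a single saddle point that should sit about midway in the overall change, and it expected a separate second phase of hydrogen transfer behind it. The barrier was expected to reflect the loss of a strong bond and a weakly nucleophilic carbon, and the forecaster thought that the electrophilic isocyanate and the delocalising bridge would keep it in check.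

Two conventions are needed to follow the path: barriers are counted from the complex of the two partners; unless something else is named they are given in electronic energy, in the gas phase, at B3LYP-D3(BJ)/def2-SVP, and the bond orders are of Wiberg's kind, in the IAO basis. The place to begin is the reactant end, with the two contacts of the ring, C5 to C7 and N2 to H7, set beside the bond that still holds H7: 3% into the stretch of the path in which the bonds change, the electronic energy at B3LYP-D3(BJ)/def2-SVP in the gas phase stands at 14.3 kcal/mol above the complex of the two partners; C5-C7 is 2.49 Å long (bond order 0.04), N2-H7 is 1.83 Å long (0.06), C7-H7 is 1.10 Å long (0.87). What stands at the top of the climb? The calculation finds a barrier of 39.0 kcal/mol in electronic energy above the complex of the two partners at B3LYP-D3(BJ)/def2-SVP in the gas phase, and on the same geometry a barrier of 43.1 kcal/mol in electronic energy above the complex of the two partners at ωB97M-V/def2-TZVP//B3LYP-D3(BJ)/def2-SVP in the gas phase. On the height, the blind forecast of 33.0 kcal/mol for the barrier in electronic energy above the complex of the two partners at B3LYP-D3(BJ)/def2-SVP in the gas phase was 6.0 kcal/mol too low. Regarding the place of the saddle point, the blind forecast that the transition state would be central holds: judged by how far the bond changes have come, the transition state is central. Beyond the top the thing to look at is where H7 now sits and what has become of the carbon-carbon contact: 73% into the stretch of the path in which the bonds change, the electronic energy at B3LYP-D3(BJ)/def2-SVP in the gas phase stands at 22.7 kcal/mol above the complex of the two partners; C5-C7 is 1.99 Å long (bond order 0.61), N2-H7 is 1.03 Å long (0.79), C7-H7 is 1.77 Å long (0.09). The blind forecast that the path would run in two stages does not hold: along the path the bonds change in one stage. As to the sequence, the forecast that C5-C7 would change before C7-H7 along the path has the numbers leaning against it: beyond the top they put C7-H7 ahead, though not by enough on every measure for a firm call.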